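Student: When these two molecules join into a ring, how do I follow what the two new bonds are doing along the way, and how high is the climb?

Let us begin with what the drawings show. One partner is `[CH:9]#[N+:7][CH2-:1]`, a chain of three heavy atoms: the methylene carbon C1 carries the formal negative charge, the nitrogen N7 in the middle carries the formal positive charge, and C9 at the other end bears one hydrogen and is drawn with a triple bond to N7. The other partner is `CS(=O)(=O)/[CH:4]=[CH:8]/C`, an alkene with the trans arrangement. Its carbon C4 holds the methylsulfonyl group, and its carbon C8 holds a methyl group. The product is `CS(=O)(=O)[C@@H:4]1[CH2:1][N:7]=[CH:9][C@H:8]1C`, a five-membered ring in which the nitrogen keeps a double bond to its ring neighbour C9.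

Comparing the two sides tells us which bonds must change. C9-C8 forms, which links the terminal carbon bearing one hydrogen to the methyl-bearing alkene carbon. C1-C4 forms, which links the methylene carbon to the carbon that holds the sulfonyl group. C8-C4 drops to a single bond. The whole change reads `[CH:9]#[N+:7][CH2-:1].CS(=O)(=O)/[CH:4]=[CH:8]/C>>CS(=O)(=O)[C@@H:4]1[CH2:1][N:7]=[CH:9][C@H:8]1C`.

That leaves several open questions. Where on the path does the transition state lie? Do the bonds change in one go or in separate stages? How high is the barrier? Where does each new bond reach the midpoint of its change?

Two conventions are needed to follow the path. For the bonds, by bond order is meant the Wiberg bond order in the IAO basis, by charge the IAO charge. For the energies, the level is B3LYP-D3(BJ)/def2-SVP in the gas phase and the energies are given in electronic energy, unless something else is named; a barrier is counted from the complex of the two partners.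

Now walk from the reactant end. On the way up, look at the two gaps between the partners, one at the methyl-bearing carbon and one at the sulfonyl-bearing carbon: at 25% of the stretch of the path in which the bonds change the electronic energy at B3LYP-D3(BJ)/def2-SVP in the gas phase is 4.9 kcal/mol above the complex of the two partners, with C9-C8 at 2.38 Å (bond order 0.21), C1-C4 at 2.76 Å (0.12).

Next, look for the top. In the calculation, the transition state lies at 31% of the stretch of the path in which the bonds change, and judged by how far the bond changes have come, the transition state is early. The height of that top comes out as a barrier of 5.2 kcal/mol in electronic energy above the complex of the two partners at B3LYP-D3(BJ)/def2-SVP in the gas phase. A single-point energy on the same geometries yields a barrier of 6.3 kcal/mol in electronic energy above the complex of the two partners at ωB97M-V/def2-TZVP//B3LYP-D3(BJ)/def2-SVP in the gas phase.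

What about the manner of the change? The computed path shows that along the path the bonds change in one stage. As for the midpoints of the two new bonds, C9-C8 reaches half of its change at 46% of the stretch of the path in which the bonds change, while C1-C4 reaches half of its change at 58% of that stretch.

Finally, go to the product end and look at the same two contacts again, now as ring bonds, and at the energy: at 98% of the stretch of the path in which the bonds change the electronic energy at B3LYP-D3(BJ)/def2-SVP in the gas phase is 47.7 kcal/mol below the complex of the two partners, with C9-C8 at 1.54 Å (bond order 0.97), C1-C4 at 1.81 Å (0.87).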